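`C[C:7]#[N+:4][O-:8].CC(C)N(C)[C:1]#[N:9]`

The ring in which the bonds change has five atoms: C7, N4 and O8 from one molecule, C1 and N9 from the other, as drawn in `C[C:7]#[N+:4][O-:8].CC(C)N(C)[C:1]#[N:9]>>CC(C)N(C)[c:1]1[o:8][n:4][c:7](C)[n:9]1`. The three-atom part is a nitrile oxide: C7 carries a methyl group and a triple bond to N4, N4 carries the formal plus charge, and O8, bonded to N4, carries the formal minus charge. The two-atom part is the cyano group of a cyanamide: C1 is triple-bonded to N9, and N9 is a bare end with no substituent. On its other side C1 is bonded to an amine nitrogen, which bears a methyl group and an isopropyl group. The reaction joins the two ends of the nitrile oxide to the two atoms of the cyano group: C7-N9 forms at the methyl-bearing carbon, and O8-C1 forms at the carbon next to the amine nitrogen. C7-N4 and N9-C1, triple bonds in the reactants, each become a double bond in the same step. The product carries a new ring of five atoms with no formal charge on N4 or O8, and N9 is now bonded to both C1 and C7. We have computed 33 reactions of this reaction's class ourselves and counted them into a card (a summary in numbers, counted over reactions of one class); as drawn, each of them is a 1,3-dipolar cycloaddition of a nitrile oxide to a nitrile; without exception they pair a nitrile oxide with a nitrile whose cyano group stands on a saturated carbon or an aromatic ring, a cyanoformate ester, a carbamoyl cyanide, a sulfonyl cyanide, or an N,N-disubstituted cyanamide; each holds 8 to 11 non-hydrogen atoms in all. The setting: electronic energy, ωB97M-V/def2-TZVP//B3LYP-D3(BJ)/def2-SVP, the gas phase; a barrier is measured from the separated molecules. 10.7 kcal/mol is the card's median barrier, and 8.6 kcal/mol to 14.1 kcal/mol holds eight of ten of its barriers. With each member left out in turn, the median of the others misses its barrier by 1.8 kcal/mol on the mean and comes within two kcal/mol for 61% of them. The other members' median gives this reaction 10.7 kcal/mol. Computed for this reaction itself, the barrier is 11.9 kcal/mol. This barrier lies inside the span in which eight of ten of the card's barriers lie. At 1.2 kcal/mol too low, the estimate's miss is smaller than the card's mean error of 1.8 kcal/mol. At the saddle point, for C7-N9 eight of ten of the card's reactions have 1.97 Å to 2.09 Å, the card estimates 2.03 Å, and the calculation gives 2.03 Å; for O8-C1 eight of ten of the card's reactions have 2.19 Å to 2.51 Å, the card estimates 2.27 Å, and the calculation gives 2.37 Å.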